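Read as drawn, `COC(=O)[C:5]1=[C:3](COC(C)=O)[O:8][C:6](=[O:1])[C:4]1=[O:2]>>COC(=O)[C:5]([C:3](COC(C)=O)=[O:8])=[C:4]=[O:2].[C-:6]#[O+:1]` carries a methoxycarbonyl group on C5 and an acetoxymethyl group on C3. As drawn, from left to right, this step is a loss of carbon monoxide from a furan-2,3-dione to an alpha-oxoketene.

What does the ring of the reactant contain? It has five members, running C3, O8, C6, C4, C5 and back to C3. C5 and C3 share the ring's carbon-carbon double bond. C6 is a carbonyl carbon, doubly bonded to O1 and singly bonded to O8 and C4, and it bears no further group. C4 is a ketone carbon, doubly bonded to O2 and singly bonded to C6 and C5.

Which bonds break? Two do, O8-C6 and C6-C4, and both end at C6. The ring opens, and C6 leaves with O1 as carbon monoxide. In that small molecule, C6-O1 rises to a triple bond.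

What becomes of the remaining atoms? They form the open chain of `COC(=O)[C:5](=[C:4]=[O:2])[C:3](=[O:8])COC(C)=O`. O8-C3 rises to a double bond, and C3 is then a ketone carbon bearing the acetoxymethyl group. C5-C3 drops to a single bond. C4-C5 rises to a double bond, and C4 is then the central carbon of the ketene unit, doubly bonded to both C5 and O2. C5, the other ketene carbon, bears the methoxycarbonyl group and the ketone carbon C3.

A barrier is counted from the reactant at its lowest located minimum; one level serves throughout, B3LYP-D3(BJ)/def2-SVP, and the energies are electronic; no structure was relaxed in a solvent model: each such model acts on the gas-phase geometries as they are. This step has a barrier of 25.1 kcal/mol in the gas phase and one of 28.2 kcal/mol in a conductor-like polarizable continuum model of acetonitrile; the shift with the change of medium is +3.1 kcal/mol. With 368 steps of this class counted, the barrier shifts by a median of +3.1 kcal/mol, in eight of ten steps by +1.8 kcal/mol to +3.7 kcal/mol; this step, itself counted, lies within that span. Where a further step of this class comes in, the barrier in the gas phase plus 3.1 kcal/mol serves as the estimate of the one in the conductor-like model of acetonitrile; the margin that goes with the estimate is 1.3 kcal/mol, the span's greatest distance from the median; the margin is as wide as the shift scatters in the class and says nothing of a model's accuracy. Put to this step, the rule gives 25.1 kcal/mol plus 3.1 kcal/mol, or 28.2 kcal/mol: to the tenth the barrier computed in the conductor-like model of acetonitrile; without the 3.1 kcal/mol of the rule the gap is 3.1 kcal/mol.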